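`C/[N+:1]([CH2-:5])=[CH:2]/[C:7](C)=O.COC(=O)O[CH:9]=[CH2:6]>>COC(=O)O[C@H:9]1[CH2:5][N:1](C)[C@H:2]([C:7](C)=O)[CH2:6]1`

`C[N+:1](=[CH2:2])[CH2-:5].COC(=O)O[CH:9]=[CH2:6]>>COC(=O)O[C@@H:9]1[CH2:5][N:1](C)[CH2:2][CH2:6]1`

The two reactions shown share their class: either one, taken from left to right as drawn, is a 1,3-dipolar cycloaddition of an azomethine ylide to an alkene.

The single change between the two structures sits on C2 of the ylide: the acetyl member carries an acetyl group there, bonded through its carbonyl carbon C7, and the hydrogen member carries a hydrogen atom in its place. On the left-hand side of each reaction stand two molecules. One is the ylide, with a positive charge on N1, a double bond from N1 to C2, and a negatively charged methylene end at C5. The other is the alkene, with the methoxycarbonyloxy group on C9 and a methylene end at C6. On the right-hand side stands one uncharged molecule, a saturated ring of five atoms: N1, C2, C6, C9 and C5. Two bonds form in both members, C2-C6 and C5-C9. C6-C9 drops to a single bond, and the double bond drawn between N1 and C2 gives way to a single bond. On the left-hand side the changed group stands on C2, an atom whose bonds change; on the right-hand side it stands on the same atom, now a ring carbon joined to N1 and C6.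

The same structures, those optimised at B3LYP-D3(BJ)/def2-SVP, are used at both levels; neither the kind of energy nor the medium changes: each number is an electronic reaction energy in the gas phase; reaction energies are ranked with their signs, the more negative being the lower, and not ranked at 1.0 kcal/mol or less apart; right-hand side less left-hand side, taken between the separate, relaxed molecules of the two sides: that is either member's reaction energy. The acetyl member's reaction energy at B3LYP/def2-SVP amounts to -43.7 kcal/mol, the hydrogen member's to -64.7 kcal/mol; the hydrogen member's reaction energy is the lower of the two, by 21.0 kcal/mol. At B3LYP-D3(BJ)/def2-SVP the acetyl member shows a reaction energy of -51.4 kcal/mol, the hydrogen member one of -70.7 kcal/mol: the hydrogen member is lower in reaction energy by 19.3 kcal/mol. Subtracting the acetyl member's reaction energy from the hydrogen member's gives the energy of a formal exchange: the hydrogen member's reaction forwards, the acetyl member's backwards. The acetyl member's reaction energy shifts by -7.7 kcal/mol between B3LYP/def2-SVP and B3LYP-D3(BJ)/def2-SVP; the hydrogen member's shifts by -6.0 kcal/mol; the difference was -21.0 kcal/mol and becomes -19.3 kcal/mol: a change of 1.7 kcal/mol. In this class, where 603 pairs of 487 reactions are counted, 0.8 kcal/mol is the median size of a difference's change, 7.7 kcal/mol that of a reaction energy's shift; in eight pairs out of ten the change is 1.4 kcal/mol or less; a lower member can be named at B3LYP/def2-SVP in 487 pairs: at B3LYP-D3(BJ)/def2-SVP the same member is lower in 442, the other in 2, and the call is too close in 43; this pair is one of the pairs counted for the class. In the case of one more pair from this class, no correction is applied: the difference at B3LYP/def2-SVP is taken over at B3LYP-D3(BJ)/def2-SVP, and eight times out of ten that misses by 1.4 kcal/mol or less; the ranking is kept in 442 of 487 ranked pairs; a difference changes by 0.8 kcal/mol in the median, a reaction energy on its own shifts by 7.7 kcal/mol: at least twice as much; agreement between the two settings is counted; the accuracy of either level is a separate matter. This pair's own difference changes by 1.7 kcal/mol between the two settings, outside the rule's 1.4 kcal/mol; the hydrogen member stays the lower member, at B3LYP/def2-SVP and at B3LYP-D3(BJ)/def2-SVP.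

How often such an estimate holds was counted on some computed cases of the class; for further cases it may hold less often.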